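I look at the step: `[Pd+:4]<-1<-2(<-[P:1](CC[P:2]2(C(C)C)C(C)C)(C(C)C)C(C)C)(<-[CH2:5]=[CH:6]1C(OC)=O)[c:3]1sc(/C(C)=N/NC(=O)c2ccc(F)cc2)cc1>>[Pd+:4]<-1<-23(<-[P:2](C(C)C)(CC[P:1]1(C(C)C)C(C)C)C(C)C)<-[c:3]1(sc(c[cH]21)/C(C)=N/NC(c1ccc(F)cc1)=O)[CH2:5][C@@H:6]3C(=O)OC`. I begin at the far end, the fluorinated benzene ring. From it I walk through a carbonyl to an amide nitrogen, then on to a second nitrogen. That nitrogen is doubly bonded to a carbon carrying a methyl group. This carbon sits on a thiophene ring, and I follow the ring past its sulfur to C3. C3 sits on Pd4, and my walk has reached the metal.

P1 and P2 come next. In the starting complex Pd4 holds bis(diisopropylphosphino)ethane. The last partner on Pd4 is the alkene C5-C6, held side-on, with a methyl ester on C6. The whole carries one positive charge, with no counterion. Now I name what happens. The step is the shift of an aryl carbon from cationic palladium to a bound alkene. I read the labels on both sides. As drawn, C3-C5 forms, Pd4-C5 breaks, C5-C6 drops to a single bond, Pd4-C6 becomes a σ bond and Pd4-C3 loosens. Both energies and geometries were obtained with OrbMol v2 (a neural network potential).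

The drawing leaves me some questions. What stands across from what on Pd4? On Pd4, C3 lies opposite P1 at the start and C6 opposite P2 at the end, and no rearranged form was calculated. How does the alkene lie before the step? At the start the alkene already lies near the plane of the other ligands, and the cost of turning it from an upright form is not counted. Where does the thiophene ring go once C5 has joined it? The ring that moved stays on Pd4 at the end, side-on through C3 and its neighbour.

Now I walk the shape, pair by pair. I take the new link first. At the transition state C3-C5 reads 2.07 Å; it is 2.69 Å at the start and 1.51 Å at the end. Then come the old links on Pd4. Pd4-C3 moves from 2.05 Å at the start to 2.11 Å at the saddle. Pd4-C5 is 2.38 Å at the start, 2.38 Å at the transition state and 2.76 Å at the end. I turn to the alkene carbons. C6-C5 is 1.35 Å at the start, 1.41 Å at the transition state and 1.52 Å at the end. Pd4-C6 is 2.18 Å at the saddle point and 2.11 Å at the end. The phosphorus atoms remain. Pd4-P1 measures 2.33 Å at the transition state, against 2.39 Å at the start and 2.27 Å at the end. Pd4-P2 is 2.28 Å at the start, 2.30 Å in the transition structure and 2.36 Å at the end. At the start the angle P1-Pd4-P2 is 84°, at the saddle point 84°, at the end 85°.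

I have the shape, and one thing about the scale comes first. OrbMol v2 was fitted to ωB97M-V/def2-TZVPD, and a small network taught at this level on similar steps corrected its electronic energies. I turn to the energies. Gas-phase electronic energy is meant, measured from the starting minimum. I read a climb of 7.5 kcal/mol to the saddle point. One starting conformer stands behind the barrier. The step ends 22.8 kcal/mol below its start. My walk closes with a return barrier of 30.3 kcal/mol.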